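`C[Si](C)(C)[C@@H:5]1[C:2](=O)[CH:8]=[C:4]1C(F)F>>C[Si](C)(C)/[CH:5]=[C:4](\C(F)F)[CH:8]=[C:2]=O`

`CC(=O)[C:4]1=[CH:8][C:2](=O)[C@@H:5]1[Si](C)(C)C>>CC(=O)/[C:4]([CH:8]=[C:2]=O)=[CH:5]\[Si](C)(C)C`

Taken from left to right as drawn, the one reaction is an electrocyclic ring opening of a cyclobutenone to a vinylketene and so is the other.

The single change between the two structures is the group on C4: a difluoromethyl group in the difluoromethyl member, an acetyl group in the acetyl member. The left-hand side of each reaction is a four-membered ring carrying a ketone and a trimethylsilyl group. Reading round that ring, C5 bears the trimethylsilyl group and a hydrogen, C2 bears the ketone oxygen, C8 bears a hydrogen, and C4 bears the changed group, with the ring double bond between C8 and C4. The right-hand side of each reaction has no ring. It is an open chain running C5, C4, C8, C2, with the oxygen at its end on C2 and the trimethylsilyl group at the other end on C5. To get there, C2-C5 breaks, and that is the one bond gone from the drawing. C4-C5 rises to a double bond, C2-C8 rises to a double bond, and C8-C4 drops to a single bond, and this is the same in both members. On each side of both reactions the changed group stands directly on C4, an atom whose bonds change: a ring atom on the left-hand side, the chain atom between C5 and C8 on the right-hand side.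

In the solvent model no structure is relaxed again: reactants and products stand as optimised in the gas phase; lower means more negative or less positive, and a lower member is named only where the two differ by more than 1.0 kcal/mol; a reaction energy is, for both members, the difference between the reactant and the product, each at its lowest located minimum, left-hand side subtracted from right-hand side; only the medium changes; the reaction energies stay electronic and at B3LYP-D3(BJ)/def2-SVP. The difluoromethyl member's reaction energy in the gas phase amounts to -3.1 kcal/mol, the acetyl member's to -2.0 kcal/mol: a difference of 1.1 kcal/mol, and the difluoromethyl member lies lower. The difluoromethyl member has a reaction energy of -2.4 kcal/mol in a conductor-like polarizable continuum model of toluene, the acetyl member one of -1.0 kcal/mol: the difluoromethyl member is lower in reaction energy by 1.4 kcal/mol. The difference, the acetyl member's reaction energy less the difluoromethyl member's, is what a formal exchange would cost or give: the acetyl member's reaction forwards together with the difluoromethyl member's backwards. On going from the gas phase to the conductor-like model of toluene the reaction energy of the difluoromethyl member shifts by +0.7 kcal/mol, the one of the acetyl member by +1.0 kcal/mol; with its sign, the difference is +1.1 kcal/mol before and +1.4 kcal/mol after the change, 0.3 kcal/mol apart. In this class, where 275 pairs of 256 reactions are counted, by size, reaction energies shift by 1.0 kcal/mol in the median and differences change by 0.3 kcal/mol; eight in ten differences change by no more than 0.5 kcal/mol; a lower member is named in the gas phase in 198 pairs; in the conductor-like model of toluene that member stays lower in 188, gives way in none, and the call is too close in 10; that count includes this pair. On a further pair from this class, the difference in the gas phase is kept as the estimate in the conductor-like model of toluene, with 0.5 kcal/mol either way covering eight cases out of ten; of the 198 ranked pairs the ranking survives in 188; one reaction energy alone shifts by 1.0 kcal/mol in the median, at least double the 0.3 kcal/mol of a difference; the counts compare one setting with the other and give no verdict on the continuum model. Carried over unchanged, this pair's difference would be off by 0.3 kcal/mol, within the 0.5 kcal/mol allowed; in the gas phase as in the conductor-like model of toluene, the lower reaction energy belongs to the difluoromethyl member.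

How often such an estimate holds was counted on some computed cases of the class; for further cases it may hold less often.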